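What barrier and what reaction energy does the calculation give for `N#CCS[C:8]([O:5][CH2:7][CH:1]=[CH2:4])=[S:2]>>N#CCS[C:8](=[O:5])[S:2][CH2:4][CH:1]=[CH2:7]` at each of its levels of theory?

On the left, C8 carries three heteroatoms: S2, drawn double; O5, drawn single; and a further sulfur that bears the cyanomethyl group and stays on C8 on both sides. O5 links C8 to an allyl chain. C7 is the methylene carbon on O5, C1 is the inner carbon, and C4 is the terminal methylene carbon, drawn double to C1. Reading across to the right, S2-C4 forms and O5-C7 breaks. C8-O5 rises to a double bond and S2-C8 drops to a single bond. C7-C1 rises to a double bond and C1-C4 drops to a single bond. The step drawn here, read from left to right, is a concerted [3,3] rearrangement of an O-allylic thiono compound to the S-allylic thiolo compound. At the saddle point the reacting atoms form a ring of six atoms, in the shape of a chair.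

The saddle point and the minima on both sides were optimised at B3LYP-D3(BJ)/def2-SVP, and each other level is a single point on those structures. Unless something else is named, an energy here is an electronic energy at B3LYP-D3(BJ)/def2-SVP in the gas phase, and a barrier is counted from the reactant at its lowest located minimum. Two questions stay open. What does each change of level do to the barrier, and how high is the barrier at each level?

The shifts come first. What part does the dispersion term play at the geometry's own level? At B3LYP-D3(BJ)/def2-SVP, in electronic energy, the D3(BJ) dispersion term lowers the barrier, counted from the reactant at its lowest located minimum, by 2.7 kcal/mol. Now the basis set stays as it is and the method changes. With that basis set kept, in electronic energy in the gas phase, the change from B3LYP-D3(BJ)/def2-SVP to ωB97X-D/def2-SVP//B3LYP-D3(BJ)/def2-SVP raises the barrier, counted from the reactant at its lowest located minimum, by 5.7 kcal/mol. Then the basis set changes as well: in electronic energy in the gas phase, the change from B3LYP-D3(BJ)/def2-SVP to ωB97X-D/def2-TZVP//B3LYP-D3(BJ)/def2-SVP raises the barrier, counted from the reactant at its lowest located minimum, by 4.8 kcal/mol. The remaining level shares that second basis set, and in electronic energy in the gas phase, the change from B3LYP-D3(BJ)/def2-SVP to ωB97M-V/def2-TZVP//B3LYP-D3(BJ)/def2-SVP raises the barrier, counted from the reactant at its lowest located minimum, by 4.8 kcal/mol.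

The barriers themselves go in the same order of levels. The step has a barrier of 22.3 kcal/mol above the reactant at its lowest located minimum, in electronic energy at B3LYP-D3(BJ)/def2-SVP in the gas phase. Next stands a barrier of 25.0 kcal/mol above the reactant at its lowest located minimum, in electronic energy at B3LYP/def2-SVP//B3LYP-D3(BJ)/def2-SVP in the gas phase. Then comes a barrier of 28.0 kcal/mol above the reactant at its lowest located minimum, in electronic energy at ωB97X-D/def2-SVP//B3LYP-D3(BJ)/def2-SVP in the gas phase. The saddle point then shows a barrier of 27.1 kcal/mol above the reactant at its lowest located minimum, in electronic energy at ωB97X-D/def2-TZVP//B3LYP-D3(BJ)/def2-SVP in the gas phase. The set closes with a barrier of 27.1 kcal/mol above the reactant at its lowest located minimum, in electronic energy at ωB97M-V/def2-TZVP//B3LYP-D3(BJ)/def2-SVP in the gas phase.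

And how does the product stand against the reactant at these levels? The step has a reaction energy of -13.1 kcal/mol between the reactant and the product, each at its lowest located minimum, in electronic energy at B3LYP-D3(BJ)/def2-SVP in the gas phase. Next stands a reaction energy of -13.2 kcal/mol between the reactant and the product, each at its lowest located minimum, in electronic energy at B3LYP/def2-SVP//B3LYP-D3(BJ)/def2-SVP in the gas phase. Then comes a reaction energy of -13.4 kcal/mol between the reactant and the product, each at its lowest located minimum, in electronic energy at ωB97X-D/def2-SVP//B3LYP-D3(BJ)/def2-SVP in the gas phase. The same two structures then show a reaction energy of -15.5 kcal/mol between the reactant and the product, each at its lowest located minimum, in electronic energy at ωB97X-D/def2-TZVP//B3LYP-D3(BJ)/def2-SVP in the gas phase. The set closes with a reaction energy of -14.5 kcal/mol between the reactant and the product, each at its lowest located minimum, in electronic energy at ωB97M-V/def2-TZVP//B3LYP-D3(BJ)/def2-SVP in the gas phase.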